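In the reactant an amino group sits on each carbon of the double bond, and the neighbouring carbon carries a hydroxyl group and a carboxyl group: `N/[CH:2]=[C:9](/N)[CH:6](O)[C:4](=O)O>>N[CH:2]([C:4](=O)O)/[C:9](N)=[CH:6]\O`. In this step a carbon-carbon bond forms, a carbon-carbon bond breaks, a carbon-carbon single bond becomes a double bond and a carbon-carbon double bond becomes a single bond; the steps of its class, steps that start from one molecule, taken from two public data sets and computed anew, all share this pattern of bonds between the same elements. The class takes in which changing bonds share an atom and leaves out all else in a structure; in size the members go up to 10 non-hydrogen atoms. The reactant is an open chain of four carbons, C2, C9, C6 and C4. C2 is a doubly bonded carbon with a hydrogen and an amino group; C9, its double-bond partner, bears the second amino group and the single bond to C6. C6 is a saturated carbon with a hydrogen and a hydroxyl group, and C4 is the carbon of the carboxyl group, with its carbonyl oxygen and its hydroxyl oxygen. The C6-C4 bond breaks and the C4-C2 bond forms, which attaches C4 at the other end of the three-carbon unit C2, C9, C6. Within that unit, C9-C2 drops to a single bond and C6-C9 rises to a double bond. At the saddle point the reacting atoms C2, C9, C6 and C4 form a ring of four atoms. In the product C2 is a saturated carbon bearing the carboxyl group, an amino group and a hydrogen, and C6 is a doubly bonded carbon bearing a hydroxyl group and a hydrogen. In this class one molecule passes through the saddle point; its barriers here are measured from the minimum at the reactant end of the path, at B3LYP-D3(BJ)/def2-SVP, on that level's own geometries and harmonic frequencies, the gas ideal at 1 atm, 298.15 K. To reach a free energy of activation the electronic barrier is corrected for zero-point energy, for thermal enthalpy and, through minus the temperature times its change, for entropy. This step has an electronic barrier of 56.5 kcal/mol; in free energy it stands at 55.7 kcal/mol: a correction of -0.8 kcal/mol. 812 steps of the class are counted: their median correction is -2.1 kcal/mol, and four of five run from -3.8 kcal/mol to -0.1 kcal/mol; this step's correction lies inside that range. An estimate for a further step of the class: its electronic barrier with 2.1 kcal/mol taken off, give or take 2.0 kcal/mol; at least four counted steps in five bear that out. Here: 56.5 kcal/mol less 2.1 kcal/mol leaves 54.4 kcal/mol, against 55.7 kcal/mol computed: 1.3 kcal/mol apart, inside the margin.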